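Which bonds change in the step `C[CH2:6][OH:5].FC(F)C[CH:8]=[O:7]>>C[CH:6]=[O:5].FC(F)C[CH2:8][OH:7]`, and what barrier does the calculation give it? C6 carries a methyl group, the hydroxyl oxygen O5, the hydrogen H6 and a further hydrogen; C8 carries the carbonyl oxygen O7 and one hydrogen, and next to it stands a methylene group that bears a difluoromethyl group. As drawn, from left to right, this step is an uncatalysed transfer of two hydrogens from an alcohol to a carbonyl group. The alcohol is ethanol, `C[CH2:6][OH:5]`, and the carbonyl partner is the aldehyde `[O:7]=[CH:8]CC(F)F`. H6 passes from C6 to C8: H6-C6 breaks and H6-C8 forms. H5 passes from O5 to O7: O5-H5 breaks and H5-O7 forms. C6-O5 rises to a double bond, which gives acetaldehyde, `CC=O`. C8-O7 drops to a single bond, which gives the alcohol `OCCC(F)F`. The level is B3LYP-D3(BJ)/def2-SVP throughout, and the kind of energy is electronic; every barrier is taken from the separated molecules; nothing was optimised in a solvent model: the gas-phase geometries are kept, and the energy in such a model is computed on them as they are. This step has a barrier of 16.7 kcal/mol in the gas phase and one of 19.6 kcal/mol in a conductor-like polarizable continuum model of acetonitrile: a change of +2.9 kcal/mol. In the class as counted, 249 steps, the median shift of the barrier is +2.4 kcal/mol; eight of ten lie between +1.7 kcal/mol and +3.0 kcal/mol; this step is one of the counted; it lies within that span. For a further step that belongs to this class, the barrier in the gas phase plus 2.4 kcal/mol serves as the estimate of the one in the conductor-like model of acetonitrile, plus or minus 0.7 kcal/mol, the span's greatest distance from the median; the margin tells how well the one medium's barrier can stand in for the other's, nothing on the continuum model's accuracy. With this step's own numbers the rule reads 16.7 kcal/mol plus 2.4 kcal/mol, or 19.1 kcal/mol; the calculation in the conductor-like model of acetonitrile gives 19.6 kcal/mol, a distance of 0.5 kcal/mol, inside the margin; with nothing added the gap would be 2.9 kcal/mol. B3LYP-D3(BJ)/def2-SVP puts this step's gas-phase barrier too low: on the same geometries ωB97M-V/def2-TZVP gives 26.2 kcal/mol.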